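`CC(=O)/[CH:5]=[N+:1](\C)[CH2-:6].FC(F)(F)[C:8]#[CH:7]>>CC(=O)[C@@H:5]1[N:1](C)[CH2:6][CH:7]=[C:8]1C(F)(F)F`

`C/[N+:1]([CH2-:6])=[CH:5]\[C:9](C)=O.Cl[C:8]#[CH:7]>>C[N:1]1[CH2:6][CH:7]=[C:8](Cl)[C@@H:5]1[C:9](C)=O`

One class holds both reactions shown: taken from left to right as drawn, either one is a 1,3-dipolar cycloaddition of an azomethine ylide to an alkyne.

The trifluoromethyl member and the chloro member share one left-hand partner, the azomethine ylide: N1 carries a methyl group, a formal positive charge and a double bond to C5; C5 carries an acetyl group; and C6, a methylene end bonded to N1, carries a formal negative charge. The second molecule on the left is a terminal alkyne, with hydrogen on C7 and a triple bond C8-C7. On the right-hand side of each reaction stands one neutral molecule with a five-membered ring made of N1, C5, C8, C7 and C6. The right-hand side has two bonds that the left-hand side lacks, C5-C8 and C6-C7. The triple bond C8-C7 is a double bond in the ring, the double bond at N1 is a single bond there, and both formal charges are gone. The one group that differs stands on C8: a trifluoromethyl group, bonded through its carbon, in the trifluoromethyl member and a chlorine atom in the chloro member. On each side this group sits directly on an atom whose bonds change: on the left on the alkyne carbon C8, on the right on the ring carbon C8, which is bonded to C5.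

Lower means more negative or less positive, and a lower member is named only where the two differ by more than 1.0 kcal/mol; for both members the reaction energy is taken between the separate, relaxed molecules of the two sides, right-hand side less left-hand side; the four reaction energies are electronic energies, computed for the gas phase; structures are not part of the comparison: reactants and products are those optimised at B3LYP-D3(BJ)/def2-SVP for both levels.

At B3LYP-D3(BJ)/def2-SVP the reaction energy of the trifluoromethyl member is -78.8 kcal/mol and that of the chloro member -76.5 kcal/mol: the trifluoromethyl member is lower in reaction energy by 2.3 kcal/mol.

Taken at ωB97M-V/def2-TZVP, the reaction energy is -81.9 kcal/mol in the trifluoromethyl member's case and -80.2 kcal/mol in the chloro member's: the trifluoromethyl member is lower in reaction energy by 1.7 kcal/mol.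

The chloro member's reaction energy less the trifluoromethyl member's equals the energy of an exchange on paper, in which the chloro member's reaction runs forwards and the trifluoromethyl member's backwards.

The step from B3LYP-D3(BJ)/def2-SVP to ωB97M-V/def2-TZVP changes the reaction energy of the trifluoromethyl member by -3.1 kcal/mol and that of the chloro member by -3.7 kcal/mol; with its sign, the difference is +2.3 kcal/mol before and +1.7 kcal/mol after the change, 0.6 kcal/mol apart.

For this class the count runs over 876 pairs, which draw on 582 reactions: a pair's difference changes by a median of 0.9 kcal/mol, against 3.6 kcal/mol for a reaction energy alone, both as sizes; in eight pairs out of ten the change is 2.0 kcal/mol or less; ranking is possible at B3LYP-D3(BJ)/def2-SVP for 763 pairs: at ωB97M-V/def2-TZVP the ranking comes out the same in 737, opposite in 1, too close to call in 25; this pair is one of the pairs counted for the class.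

If a pair is a new one of this class, carry the difference at B3LYP-D3(BJ)/def2-SVP over unchanged; eight times out of ten the difference at ωB97M-V/def2-TZVP lies within 2.0 kcal/mol of that; the lower member stays the lower in 737 of 763 pairs that can be ranked; a difference changes by 0.9 kcal/mol in the median, a reaction energy on its own shifts by 3.6 kcal/mol: at least twice as much; the counts compare one setting with the other and give no verdict on either level.

This pair's own difference changes by 0.6 kcal/mol between the two settings, within the rule's 2.0 kcal/mol; and the trifluoromethyl member keeps the lower reaction energy from B3LYP-D3(BJ)/def2-SVP to ωB97M-V/def2-TZVP.

How often such an estimate holds was counted on some computed cases of the class; for further cases it may hold less often.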